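`C[C:9]([CH:7]=[CH2:4])=[CH2:5].C1CC1[CH:2]=[O:6]>>C[C:9]1=[CH:7][CH2:4][O:6][C@H:2](C2CC2)[CH2:5]1`

`FC(F)(F)[C:9]([CH:7]=[CH2:4])=[CH2:5].C1CC1[CH:2]=[O:6]>>FC(F)(F)[C:9]1=[CH:7][CH2:4][O:6][C@H:2](C2CC2)[CH2:5]1`

The two reactions drawn here belong to one class: read from left to right, each is a hetero-Diels-Alder reaction of a diene with a heterodienophile.

The single change between the two structures is the group on C9: the methyl member carries a methyl group there, and the trifluoromethyl member carries a trifluoromethyl group. In each member, one partner is a diene, a chain of four carbons with a double bond between C5 and C9, a single bond between C9 and C7, and a double bond between C7 and C4. C5 and C4 are its two methylene ends; C9 and C7 are its inner carbons. The other partner, the same in both members, is an aldehyde: C2 carries a cyclopropyl ring and is double-bonded to O6. Two bonds form, C5-C2 and C4-O6. C2-O6 drops to a single bond, C5-C9 drops to a single bond, C7-C4 drops to a single bond, and C9-C7 rises to a double bond. C9 forms no new bond of its own, and its group sits directly next to C5, where a new bond forms. Each product is a six-membered ring of five carbons and one oxygen, O6, with its double bond between C9 and C7. The cyclopropyl ring stays on C2, and the methyl or trifluoromethyl group stays on C9.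

No lower barrier is named where the two lie within 1.0 kcal/mol; the two barriers have one kind of zero: the separated molecules; each structure is the one optimised at B3LYP-D3(BJ)/def2-SVP, whatever the level of its energy; electronic energy and the gas phase hold for every barrier here.

The barriers at B3LYP-D3(BJ)/def2-SVP are 24.8 kcal/mol for the methyl member and 23.6 kcal/mol for the trifluoromethyl member; the gap is 1.2 kcal/mol, and the lower barrier is the trifluoromethyl member's.

The methyl member's barrier stands at 27.7 kcal/mol and the trifluoromethyl member's at 26.7 kcal/mol at B3LYP-D3(BJ)/def2-TZVP: the two lie 1.0 kcal/mol apart, too close to call.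

Between B3LYP-D3(BJ)/def2-SVP and B3LYP-D3(BJ)/def2-TZVP the two barriers move by +2.9 kcal/mol (the methyl member) and +3.1 kcal/mol (the trifluoromethyl member); the gap between the two, counted as the trifluoromethyl member's barrier less the methyl member's, changes from -1.2 kcal/mol to -1.0 kcal/mol, by 0.2 kcal/mol.

Over 509 counted pairs, made of 516 reactions of this class, the same change of level moves a barrier by 3.8 kcal/mol in the median and a pair's gap by 0.3 kcal/mol, sizes without sign; eight of ten gaps move by 0.9 kcal/mol or less; where the gap is called at B3LYP-D3(BJ)/def2-SVP, in 357 pairs, the order holds at B3LYP-D3(BJ)/def2-TZVP in 334, turns in 1 and is too close to call in 22; the count holds this pair too.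

When a further pair of the class is taken up, what the gap is at B3LYP-D3(BJ)/def2-SVP serves as the estimate at B3LYP-D3(BJ)/def2-TZVP, and 0.9 kcal/mol is what eight of ten keep within; against a gap's 0.3 kcal/mol, a barrier's own median move is 3.8 kcal/mol: twice as much or more; none of these numbers says how accurate either level is.

Here the gap moves by 0.2 kcal/mol and so lies within the 0.9 kcal/mol that eight of ten keep; the order of the two is called at B3LYP-D3(BJ)/def2-SVP and too close to call at B3LYP-D3(BJ)/def2-TZVP.

How often such an estimate holds was counted on some computed cases of the class; for further cases it may hold less often.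

Each member's transition state is the exo one; the endo paths are not compared here.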